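Trust nothing but the drawing to begin with: `C[Si](C)(C)O/[CH:2]=[CH:1]/[CH2:9][O:4][C:6](C)=[CH2:3]>>C[Si](C)(C)O[C@@H:2]([CH2:3][C:6](C)=[O:4])[CH:1]=[CH2:9]`. C2 carries a trimethylsilyloxy group and a double bond to C1. C1 is joined to the methylene C9, and C9 is joined to O4. On the far side of O4 stands C6, which carries a methyl group and a double bond to the methylene end C3. The drawing asks this of the atoms: C3-C2 forms and O4-C9 breaks. C6-O4 rises to a double bond and C9-C1 rises to a double bond, while C3-C6 drops to a single bond and C1-C2 drops to a single bond. As drawn, from left to right, this step is a Claisen-type [3,3]-sigmatropic rearrangement of an allyl vinyl or allyl aryl ether, sulfide or amine. The transition state of this path is a boat, and the reacting atoms form its ring of six atoms.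

What would one expect from these structures alone? The forecaster reasoned that the barrier should be that of a chair for the unsubstituted ether plus a penalty for the boat. It expected the methyl group on C6 and the silyloxy group on C2 to take a little off that sum. The forecaster expected O4-C9 to change before C3-C2 because O4 would readily take up electron density and the allyl fragment would gain some cationic character. The forecaster judged that the transition state should be central. It expected one stage through one saddle, with no hidden intermediate.

Now the calculation has its say. What follows is electronic energy at B3LYP-D3(BJ)/def2-SVP in the gas phase, with each barrier counted from the minimum at the reactant end of the path, wherever nothing else is named. The bond orders are of Wiberg's kind, in the IAO basis.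

How do C3-C2 and O4-C9 stand on the way up? 24% into the stretch of the path in which the bonds change, the electronic energy at B3LYP-D3(BJ)/def2-SVP in the gas phase stands at 24.0 kcal/mol above the minimum at the reactant end of the path; C3-C2 is 2.63 Å long (bond order 0.11), O4-C9 is 1.83 Å long (0.58). Which of the two moves first? The blind forecast that O4-C9 would change before C3-C2 along the path holds: along the path O4-C9 changes before C3-C2. And where does each bond pass the middle of its change? O4-C9 reaches half of its change at 32% of the stretch of the path in which the bonds change; C3-C2 reaches half of its change at 61% of that stretch.

Where on that stretch is the transition state? The transition state is reached at 43% of that stretch. Which bond stands further along there? At the transition state, O4-C9 is further along than C3-C2. The blind forecast that the transition state would be central holds: the two forming and breaking bonds have made 47% of their change in bond order at the transition state, on average: by that measure (under 40% early, over 60% late) it is central; where it lies on the way, in per cent of the stretch, is another measure.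

How high is that saddle? The calculation gives a barrier that comes to 34.0 kcal/mol in electronic energy above the minimum at the reactant end of the path at ωB97M-V/def2-TZVP//B3LYP-D3(BJ)/def2-SVP in the gas phase. Beside it stands a barrier that comes to 27.5 kcal/mol in electronic energy above the minimum at the reactant end of the path at B3LYP-D3(BJ)/def2-SVP in the gas phase. The blind forecast of 31.0 kcal/mol for the barrier in electronic energy above the minimum at the reactant end of the path at B3LYP-D3(BJ)/def2-SVP in the gas phase lies 3.5 kcal/mol over the calculated value.

Do the bonds change in separate stages or in one? The blind forecast that the path would run in one stage holds: along the path the bonds change in one stage.

And beyond the saddle, how do C3-C2 and O4-C9 stand? 74% into the stretch of the path in which the bonds change, the electronic energy at B3LYP-D3(BJ)/def2-SVP in the gas phase stands at 18.5 kcal/mol above the minimum at the reactant end of the path; C3-C2 is 2.05 Å long (bond order 0.65), O4-C9 is 2.39 Å long (0.07). From the point at 74% of that stretch the energy has 31.7 kcal/mol yet to fall to the minimum at the product end of the path. The step as a whole shows a reaction energy that comes to -13.2 kcal/mol in electronic energy between the minima at the two ends of the path at B3LYP-D3(BJ)/def2-SVP in the gas phase.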